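How far does the barrier of a ring closure like this one shift between two calculations on the same geometries, and what do I allow for on a next step of the same kind?

Begin with what sits at the reacting atoms in the reaction as drawn: `[H]/N=C(\[C:2](O)=[C:9](\C)O)[NH:6]C>>[H]/N=C1\[C-:2](O)[C@@:9](C)(O)[N@@H+:6]1C`.

The class of this step gathers steps that start from one molecule, drawn from a public data set and recomputed alike, in each of which, as here, a carbon-nitrogen bond forms and a carbon-carbon double bond becomes a single bond. For the class it counts which bonds change and which of them share an atom, nothing else in the molecule; no member has more than 10 non-hydrogen atoms.

C2 and C9 are the two ends of a carbon-carbon double bond, and each bears a hydroxyl group. C9 also bears a methyl group. The third neighbour of C2 is a central carbon that carries two nitrogens: an imine nitrogen with one hydrogen, joined by a double bond, and N6, joined by a single bond. N6 bears one hydrogen and a methyl group. The reactant holds no ring, and N6 stands three bonds away from C9, through the central carbon and C2.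

In this step N6-C9 forms and C2-C9 drops to a single bond. What is new in the product is a four-membered ring. N6 now bears a formal positive charge beside its hydrogen and methyl group, C2 bears a formal negative charge beside its hydroxyl group, and C9 has four single bonds, to its methyl group, its hydroxyl group, C2 and N6.

On geometries from B3LYP-D3(BJ)/def2-SVP throughout: electronic energies in the gas phase, with barriers from the minimum at the reactant end of the path. This step's barrier reads 59.5 kcal/mol at M06-2X/def2-TZVP and 57.7 kcal/mol at ωB97M-V/def2-TZVP, a move by -1.8 kcal/mol. Its class, 96 steps computed alike, has a median of -1.2 kcal/mol for that change, with eight of ten from -2.0 kcal/mol to 0.0 kcal/mol: this step lies inside that span. For a next step of this class computed alike, add the class's median to its barrier at M06-2X/def2-TZVP and allow 1.2 kcal/mol either way for the barrier at ωB97M-V/def2-TZVP: eight of ten or more of the counted steps lay inside. For this step the sum of 59.5 kcal/mol and the median is 58.3 kcal/mol; the barrier at ωB97M-V/def2-TZVP is 57.7 kcal/mol, 0.6 kcal/mol away, within the allowance; without the median the distance is 1.8 kcal/mol. This step is itself among the 96 steps counted.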